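A: Start at the reactant end of the path, where every bond stands as drawn on the left of `CO[C@@H:5]1[C:1](=O)[CH:2]=[C:6]1O[Si](C)(C)C>>CO/[CH:5]=[C:6](\O[Si](C)(C)C)[CH:2]=[C:1]=O`.
B: Read the left side for me.
A: There is a four-membered ring of carbons, running C1, C2, C6, C5 and back to C1. C1 carries the carbonyl oxygen. C2 and C6 share the ring's double bond. C2 has one hydrogen, and C6 bears the trimethylsilyloxy group. C5 bears the methoxy group and one hydrogen, and it is the stereocentre of the drawn structure.
B: And the right side?
A: The ring is gone. An open chain runs from the methoxy group through C5, C6 and C2 to C1, and C1 now has just two neighbours, C2 and its oxygen. C5 is a double-bond carbon, with its stereocentre lost.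
B: Which bonds have to change for that?
A: C1-C5 breaks. C6-C5 rises to a double bond. C2-C6 drops to a single bond. C1-C2 rises to a double bond.
B: Do the methoxy and trimethylsilyloxy groups take part?
A: Neither group has a bond on that list.
A: The step drawn here, read from left to right, is an electrocyclic ring opening of a cyclobutenone to a vinylketene.
B: Then what stays open? Where does the transition state lie, how high is the barrier, how many stages does the path have, and what energy separates its two ends?
A: Those questions need numbers. Energies are given in electronic energy at B3LYP-D3(BJ)/def2-SVP in the gas phase, unless something else is named, and a barrier is counted from the minimum at the reactant end of the path. Also, the bond orders are of Wiberg's kind, in the IAO basis and the charges are IAO charges.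
B: Let us walk the path. The bond to watch is the one that breaks, C1-C5. Where does it stand close to the start of the stretch in which the bonds change?
A: At 2% of the stretch of the path in which the bonds change the electronic energy at B3LYP-D3(BJ)/def2-SVP in the gas phase is 7.2 kcal/mol above the minimum at the reactant end of the path, with C1-C5 at 1.65 Å (bond order 0.83).
B: Now look at the same bond around the middle of that stretch. What length and bond order does it have there?
A: At 50% of that stretch the energy is 20.1 kcal/mol, with C1-C5 at 2.08 Å (bond order 0.44).
B: Where along the stretch does the transition state lie, and where does the change in C1-C5 reach its midpoint?
A: The transition state lies at 54% of the stretch of the path in which the bonds change. C1-C5 is half changed at 49% of that stretch. Judged by how far the bond changes have come, the transition state is central.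
B: How high is the transition state?
A: The calculation finds a barrier in electronic energy above the minimum at the reactant end of the path at B3LYP-D3(BJ)/def2-SVP in the gas phase that comes to 20.3 kcal/mol. Beside it stands a barrier in electronic energy above the minimum at the reactant end of the path at ωB97M-V/def2-TZVP//B3LYP-D3(BJ)/def2-SVP in the gas phase that comes to 25.3 kcal/mol.
B: Does the path stop at any resting point on its way across?
A: The path runs in one stage.
B: Then go beyond the transition state, to the close of the stretch. What has become of C1-C5 there, and what energy does the molecule have?
A: At 99% of the stretch of the path in which the bonds change the electronic energy at B3LYP-D3(BJ)/def2-SVP in the gas phase is 11.1 kcal/mol above the minimum at the reactant end of the path, with C1-C5 at 2.60 Å (bond order 0.08). The point at 99% of that stretch is not the path's end: its energy stands 8.1 kcal/mol above the minimum at the product end of the path. The step has a reaction energy of 3.0 kcal/mol in electronic energy between the minima at the two ends of the path at B3LYP-D3(BJ)/def2-SVP in the gas phase.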